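At the reactant end of the path, before any bond has started to change, there are two intact ketenes and nothing yet joins them. The reaction as drawn is `O=[C:7]=[CH:1]F.CCC(C)=[C:8]=[O:3]>>CC/C(C)=[C:8]1\[C@@H:1](F)[C:7](=O)[O:3]1`. The step drawn here, read from left to right, is a [2+2] cycloaddition of two ketenes to a 4-alkylidene beta-lactone (the diketene type).

One ketene is `O=[C:7]=[CH:1]F`. Its central carbon, C7, carries the unlabelled ketene oxygen and is double-bonded to C1. C1 is the terminal carbon of this ketene, and it bears one fluorine and one hydrogen. The other ketene is `CCC(C)=[C:8]=[O:3]`. Its central carbon, C8, is double-bonded to O3 on one side. On the other side C8 is double-bonded to an unlabelled carbon that bears a methyl group and an ethyl group.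

Now read across to the product, `CC/C(C)=[C:8]1\[C@@H:1](F)[C:7](=O)[O:3]1`. Two bonds form in this step. C1-C8 forms between the terminal carbon of the fluorinated ketene and the central carbon of the alkylated ketene. C7-O3 forms between the central carbon of the fluorinated ketene and the oxygen of the alkylated ketene. Two further bonds stay in place but change their drawn order. C1-C7 drops to a single bond, and C8-O3 drops to a single bond.

The product holds a four-membered ring. Going round it, one meets C8, C1, C7 and O3, and then C8 again. Each of these atoms keeps or gains something of its own. C1 still bears its fluorine and its hydrogen, and it is drawn with a defined configuration. C7 keeps its unlabelled oxygen as a carbonyl group, which makes the ring a lactone. C8 stays double-bonded to the carbon with the methyl and ethyl groups, and that double bond now stands outside the ring, drawn with a defined geometry. O3 carries no substituent and is now the ring oxygen, bonded to C7 and C8.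

How far a bond has come means the share that it has made of its change in Wiberg bond order between the path's two ends; energies are electronic, at B3LYP-D3(BJ)/def2-SVP, in the gas phase, counted from the complex of the two partners. The step has a barrier of 16.6 kcal/mol and a reaction energy of -38.6 kcal/mol. At the saddle point C1-C8 measures 2.06 Å (bond order 0.35) and C7-O3 measures 2.16 Å (bond order 0.19). On the mean the two forming bonds have come 27% of their way at the saddle point; the 251 steps of its class computed alike show a median of 33%, eight of ten between 26% and 44%: this step lies at the lower edge of that span, within a point of its end. These steps split at their median reaction energy, -30.8 kcal/mol: the more downhill half has its saddle points at a median of 28%, the other half at 39%: in this class the bonds have come less far at the saddle points of the more downhill steps; this step is of the more downhill half. Its class beside two others computed alike, in the order of their median reaction energies; each gives that median and the median of how far the bonds have come at the saddle points: 233 steps of the kind a 1,3-dipolar cycloaddition of a diazo compound to an alkyne: -44.0 kcal/mol, 27%; this step's own class, 251 steps: -30.8 kcal/mol, 33%; 49 steps of the kind a loss of carbon monoxide from a pyrrole-2,3-dione to an imidoylketene: +39.7 kcal/mol, 75%. In 97 of every 100 steps of this step's class the bond that stands in C1-C8's place is further along at the saddle point than the one in C7-O3's, in 0 the other way round; in 3 the two are level or no call can be made; in this step C1-C8 is the further along. Within 11 points of the median of this step's class: there lie eight of ten or more of its steps, and so much a next step of the class has to allow for; less far the more downhill that next step is. At the more reliable ωB97M-V/def2-TZVP the median reaction energy for the loss of carbon monoxide from a pyrrole-2,3-dione to an imidoylketene would be about +31 kcal/mol in place of +39.7 kcal/mol.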